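`C[SiH2:5][CH2:2]/[CH:6]=[CH:8]/c1cc(F)cc(F)c1`

The silicon atom Si5 of the reactant `C[SiH2:5][CH2:2]/[CH:6]=[CH:8]/c1cc(F)cc(F)c1` carries one methyl group, two hydrogens and the methylene carbon C2. C2 is joined to C6, and C6 stands in a double bond to C8, with one hydrogen on each of these two alkene carbons. C8, at the end of the three-carbon chain, also carries a phenyl ring with two fluorine atoms, both meta to the ring carbon bound to C8. Across the C6-C8 double bond, C2 and this ring are drawn trans. In the reaction, silicon moves from one end of the chain to the other: the Si5-C8 bond forms and the Si5-C2 bond breaks, C6-C8 drops to a single bond, and C2-C6 rises to a double bond. In the product `C[SiH2:5][C@@H:8](c1cc(F)cc(F)c1)[CH:6]=[CH2:2]`, C8 now bears Si5, the fluorinated ring, one hydrogen and C6, and it is drawn as a stereocentre; C6 and C2 make up a terminal vinyl group, with C2 as its methylene end.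

For this reaction's class there is a card (the numbers of one class's reactions, counted together), made from 51 reactions that we computed ourselves; as drawn, each is a 1,3-silyl shift of an allylsilane; all of them start from an allylsilane with an (E) group at position 3 and one methyl group and two hydrogens on silicon. A barrier counts from the minimum at the reactant end of the path; all energies are electronic, at ωB97M-V/def2-TZVP//B3LYP-D3(BJ)/def2-SVP in the gas phase. From 43.3 kcal/mol to 50.6 kcal/mol run the middle eight tenths of the card's barriers; the median of all is 47.5 kcal/mol. With each member left out in turn, the median of the others misses its barrier by 2.5 kcal/mol on the mean and comes within two kcal/mol for 53% of them. The estimate for this reaction is 47.5 kcal/mol: the median of the members beside it. This reaction's calculated barrier is 46.2 kcal/mol. This barrier lies inside the span in which eight of ten of the card's barriers lie. The estimate missed by 1.3 kcal/mol, too high; that is smaller than the card's mean error of 2.5 kcal/mol. At the saddle point, for Si5-C8 the card's middle eight tenths run from 2.32 Å to 2.39 Å, the card's estimate is 2.36 Å, the calculated length 2.41 Å; for Si5-C2 the card's middle eight tenths run from 2.34 Å to 2.46 Å, the card's estimate is 2.41 Å, the calculated length 2.42 Å.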